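Start with what sits on the reacting atoms, and draw along with me. Here is the (methoxycarbonyl)methyl member as a whole reaction: `COC(=O)C[c:6]1[n:8][n:10][cH:5][n:2][n:1]1.CO[C:3]#[CH:7]>>COC(=O)C[C@@:6]12[N:8]=[N:10][C@@H:5]([N:2]=[N:1]1)[CH:7]=[C:3]2OC`. C5 of the ring carries a hydrogen, C6 carries the group that varies, C3 of the alkyne carries the methoxy group and C7 carries a hydrogen. What is the partner of the ring? It is `C#COC` in all six members. The ring itself, here `COC(=O)Cc1nncnn1`, holds four nitrogens and two carbons.

Which bonds form? Two: C6-C3 and C5-C7. You join the two substituted carbons to each other and the two hydrogen-bearing carbons to each other, and the product is bicyclic, with C6 and C5 as its bridgeheads. Now look at the bridges. N1-N2 rises to a double bond, and so does N8-N10, while C3-C7 is the double bond of the third bridge.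

What differs from member to member? Only the group on C6, and in every member it stands directly on a reacting carbon. You can sort the groups into three kinds by the atom bonded to C6. In the bromo member, `Brc1nncnn1`, that atom is a halogen. In the ethyl member, `CCc1nncnn1`, and in the (methoxycarbonyl)methyl member it is a methylene carbon. The ester group of the (methoxycarbonyl)methyl member sits on that methylene. In the 3-nitrophenyl, 4-methoxyphenyl and 4-(trifluoromethyl)phenyl members it is a carbon of a benzene ring, and that ring carries its own group.

How high is the climb, and do these three kinds sort the barriers? What follows is electronic energy at ωB97M-V/def2-TZVP on geometries from B3LYP-D3(BJ)/def2-SVP in the gas phase, with each barrier counted from the separated molecules, wherever nothing else is named. Take the members in pairs. The barrier in electronic energy above the separated molecules at ωB97M-V/def2-TZVP//B3LYP-D3(BJ)/def2-SVP in the gas phase for the (methoxycarbonyl)methyl member, 16.7 kcal/mol, and that for the bromo member, 16.0 kcal/mol, are about the same. For the next pair, the barrier in electronic energy above the separated molecules at ωB97M-V/def2-TZVP//B3LYP-D3(BJ)/def2-SVP in the gas phase for the 3-nitrophenyl member, 16.4 kcal/mol, and that for the 4-methoxyphenyl member, 17.1 kcal/mol, are about the same. In the last pair, the barrier in electronic energy above the separated molecules at ωB97M-V/def2-TZVP//B3LYP-D3(BJ)/def2-SVP in the gas phase for the ethyl member, 17.2 kcal/mol, is higher than that for the 4-(trifluoromethyl)phenyl member, 16.0 kcal/mol. Across all six, the calculation finds a range of 1.2 kcal/mol between the lowest and the highest value of the barrier in electronic energy above the separated molecules at ωB97M-V/def2-TZVP//B3LYP-D3(BJ)/def2-SVP in the gas phase in the series.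

Which other quantity moves from member to member? Go to the other end of the path. Set the products against the separated molecules, and the members line up in rising order of the reaction energy in electronic energy between the separate, relaxed molecules of the two sides at ωB97M-V/def2-TZVP//B3LYP-D3(BJ)/def2-SVP in the gas phase: the (methoxycarbonyl)methyl member, -49.1 kcal/mol, and the ethyl member, -48.8 kcal/mol, and the bromo member, -48.1 kcal/mol, about the same; the 3-nitrophenyl member, -46.7 kcal/mol, and the 4-(trifluoromethyl)phenyl member, -46.3 kcal/mol, about the same; the 4-methoxyphenyl member, -44.4 kcal/mol.

How far have the new bonds come at the saddle point? The bond orders are of Wiberg's kind, in the IAO basis, at B3LYP-D3(BJ)/def2-SVP. As for the place on the path, the transition state is early in all six members. Take C6-C3 on its own, and the members line up in rising order of the share of its change in bond order that C6-C3 has made at the transition state: the 3-nitrophenyl member, 13%, and the 4-(trifluoromethyl)phenyl member, 14%, and the bromo member, 14%, and the 4-methoxyphenyl member, 15%, and the (methoxycarbonyl)methyl member, 16%, about the same; the ethyl member, 26%. Now take C5-C7, where they line up in rising order of the share of its change in bond order that C5-C7 has made at the transition state: the ethyl member, 32%; the (methoxycarbonyl)methyl member, 43%, and the 4-(trifluoromethyl)phenyl member, 44%, and the 4-methoxyphenyl member, 44%, and the bromo member, 44%, and the 3-nitrophenyl member, 48%, about the same. Look at both new bonds at once: the two forming bonds have made 29% of their change in bond order on average at the transition state of the ethyl member, and the two forming bonds have made 31% of their change in bond order on average at the transition state of the 3-nitrophenyl member.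

How evenly do the two bonds change? The calculation assigns a synchronicity of 0.89 at the transition state of the ethyl member, and a synchronicity of 0.44 at the transition state of the 3-nitrophenyl member. Which of the two new bonds has come further in a single member? At the transition state of the 3-nitrophenyl member, C5-C7 is further along than C6-C3. Turn to the bromo member: at the transition state of the bromo member, C5-C7 is further along than C6-C3. And in the member you drew, at the transition state of the (methoxycarbonyl)methyl member, C6-C3 is less advanced than C5-C7.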